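Take the step as drawn, `CC(C)C[C@H]([CH:9]1CC1)Nc1nc(nc2c1cccc2)Nc1ccc(F)c(c1)Cl.[N:5]1([O:1])C(c2ccccc2C1=O)=O>>c1cc2nc(Nc3ccc(c(Cl)c3)F)nc(N[C@@H]([C:9]3CC3)CC(C)C)c2cc1.c12c(cccc2)C(=O)[N:5]([OH:1])C1=O`: C9-H9 has to break and H9-O1 has to form. This is a hydrogen atom transfer to the phthalimide N-oxyl radical.

Now look at what surrounds those atoms. The substrate carries a three-membered carbon ring. C9 belongs to that ring, and it bears H9 and one further carbon, a stereocentre. That stereocentre holds a hydrogen, an isobutyl group and an amine nitrogen joined to the fused ring system. That ring system carries a second amine nitrogen, bonded to a benzene ring with fluorine and chlorine on it. On the other side stands the phthalimide oxyl. Its O1 is bonded to N5, and N5 is bonded to two carbonyl carbons. In the products, the former H9 sits on O1 and C9 is left with an unpaired electron.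

What do you ask next? How long are C9-H9 and H9-O1 at the transition state? What becomes of N5-O1, the bond beside the oxygen receiving H9? How high is the barrier, and where does the step finish?

Set your references for those lengths. For the breaking bond, you have C9-H9 measuring 1.08 Å at the start of the path. For the forming bond, you have an H9-O1 distance of 0.98 Å at the path's product end. Between those pictures come lengths of 1.16 Å for H9-O1 and 1.35 Å for C9-H9 in the transition structure. And the bond beside the receiving oxygen? The calculation yields an N5-O1 distance of 1.25 Å at the path's reactant end, N5-O1 at 1.34 Å at the saddle and N5-O1 at 1.36 Å at the path's product end.

Now for the energies. For these, gas-phase free energy (Grimme's treatment of low modes, at 298 K and 1 atm) is meant, counted from the partners' complex. The origin of geometries and energies is a neural network potential, OrbMol v2. The potential was fitted to ωB97M-V/def2-TZVPD. A small network taught on like steps at the potential's target DFT level corrected the electronic energies. The climb comes out as a 24.2 kcal/mol barrier. For the balance of the step, the computation gives an energy change of 20.9 kcal/mol, from start to end of the path, where the products stay together as one complex. The start is one located arrangement of the partners, in one conformer, which need not be the lowest. The drawing leaves out a hydrogen bond from a hydrogen on nitrogen that stays on its atom to a carbonyl oxygen (two bonds from N5), present at all three points. The correction enters the electronic energy only, and the thermal terms are the potential's own.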